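`C/[CH:8]=[C:3](N)\[C:9](N)=[CH:4]\N`

Let us put the bonds on the board by their labels. C4-C8 forms. That is the only new bond, and nothing in the drawing is cut outright. C9-C4 drops to a single bond, C3-C8 drops to a single bond, and C9-C3 rises to a double bond. We start from `C/[CH:8]=[C:3](N)\[C:9](N)=[CH:4]\N`, an open chain, and we end at `C[CH:8]1[CH:4](N)[C:9](N)=[C:3]1N`.

Now we read the chain. C8 carries a methyl group and a hydrogen, and it is doubly bonded to C3. C3 bears an amino group and is singly bonded to C9, which bears an amino group as well. C9 is doubly bonded to C4, and C4 carries the third amino group and a hydrogen. C8 and C4 are the two ends of a chain of four carbons, so joining them closes a ring of four atoms, and the reacting atoms form that same ring of four at the transition state. In the product the double bond stands between the two carbons that each hold an amino group, while C8 and C4 have become saturated ring carbons.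

What is open? How wide is the gap between C4 and C8 where the bond changes set in, and what has the molecule paid in energy by then? Where along the stretch does the transition state lie? How high is the top? And how much of the new bond is there at the end of the stretch?

Two conventions go on the side of the board. For the bonds, bond orders are Wiberg bond orders in the IAO basis. For the energies, energies are given in electronic energy at B3LYP-D3(BJ)/def2-SVP in the gas phase, unless something else is named, and a barrier is counted from the minimum at the reactant end of the path.

We walk from the reactant end and keep our eyes on the two chain ends. The calculation gives this for the gap between them: 1% into the stretch of the path in which the bonds change, the electronic energy at B3LYP-D3(BJ)/def2-SVP in the gas phase stands at 14.5 kcal/mol above the minimum at the reactant end of the path; C4-C8 is 2.67 Å long (bond order 0.11).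

Next we look for the top. By the calculation, the transition state comes at 56% of the stretch of the path in which the bonds change. As for how the new bond stands around there, C4-C8 is half changed at 57% of that stretch. Weighing all four changes, judged by how far the bond changes have come, the transition state is central. And for the profile as a whole, the path runs in one stage.

How high is that top? The calculation gives a barrier of 32.9 kcal/mol in electronic energy above the minimum at the reactant end of the path at B3LYP-D3(BJ)/def2-SVP in the gas phase. On the same geometries, the second treatment of the energy gives a barrier of 34.4 kcal/mol in electronic energy above the minimum at the reactant end of the path at ωB97M-V/def2-TZVP//B3LYP-D3(BJ)/def2-SVP in the gas phase.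

We go on past the top to the far end of the stretch, and again we look at the pair of carbons that closes the ring. What do the length and the order of the new bond say there, and where does the energy stand? The calculation finds that 99% into the stretch of the path in which the bonds change, the electronic energy at B3LYP-D3(BJ)/def2-SVP in the gas phase stands at 16.7 kcal/mol above the minimum at the reactant end of the path; C4-C8 is 1.69 Å long (bond order 0.87).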